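`[CH:5]#[CH:7].c1cncc([S:4][OH:2])c1>>c1cncc([S@:4]([CH:7]=[CH2:5])=[O:2])c1`

`[CH:5]#[CH:7].C[S:4][OH:2]>>C[S@:4]([CH:7]=[CH2:5])=[O:2]`

The two reactions shown share their class: either one, taken from left to right as drawn, is a syn addition of a sulfenic acid to an alkyne over five centres, giving the vinyl sulfoxide.

Both reactions have the same partner on the left-hand side, acetylene, with its carbons C5 and C7. The second molecule on the left-hand side of each is a sulfenic acid, in which S4 is singly bonded to O2 and O2 carries H2. The right-hand side of each holds one molecule, a vinyl sulfoxide: S4 is bonded to the vinyl carbon C7 and doubly bonded to O2, and the former H2 stands on the terminal vinyl carbon C5. The right-hand side has two new bonds, C5-H2 and C7-S4, and O2-H2 is gone. C5-C7 is a triple bond on the left-hand side and a double bond on the right-hand side. The sulfur-oxygen bond is drawn single on the left-hand side and double on the right-hand side. The one group that differs is the substituent on S4. In the 3-pyridyl member it is a pyridine ring joined to S4 through a ring carbon, and one ring carbon lies between that atom and the ring nitrogen. In the methyl member it is a methyl group joined to S4 through its carbon. On both sides of each reaction, this group stands directly on S4, an atom whose bonds change.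

The structures of reactants and products were optimised once, in the gas phase, and both media use them; two reaction energies within 1.0 kcal/mol of each other are too close to call; otherwise the more negative one is named as the lower; what is compared throughout is the electronic reaction energy at B3LYP-D3(BJ)/def2-SVP; one definition serves both members: right-hand side less left-hand side, taken between the separate, relaxed molecules of the two sides. For the reaction energy in the gas phase the calculation returns -25.9 kcal/mol for the 3-pyridyl member and -27.7 kcal/mol for the methyl member, so that the methyl member lies 1.8 kcal/mol lower. In a conductor-like polarizable continuum model of acetonitrile the reaction energy of the 3-pyridyl member is -23.9 kcal/mol and that of the methyl member -27.0 kcal/mol: a difference of 3.1 kcal/mol, and the methyl member lies lower. The difference, the methyl member's reaction energy less the 3-pyridyl member's, is what a formal exchange would cost or give: the methyl member's reaction forwards together with the 3-pyridyl member's backwards. The 3-pyridyl member's reaction energy shifts by +2.0 kcal/mol between the gas phase and the conductor-like model of acetonitrile; the methyl member's shifts by +0.7 kcal/mol; the difference reads -1.8 kcal/mol in the gas phase and -3.1 kcal/mol in the conductor-like model of acetonitrile and so changes by 1.3 kcal/mol. For 279 counted pairs from 200 reactions of the class, 0.5 kcal/mol is the median size of a difference's change, 0.9 kcal/mol that of a reaction energy's shift; in eight pairs out of ten the change is 1.0 kcal/mol or less; 191 pairs can be ranked in the gas phase, and in the conductor-like model of acetonitrile the ranking is unchanged in 176, reversed in none and lost, as too close, in 15; this pair is one of the pairs counted for the class. Given a further pair from this class, take the difference in the conductor-like model of acetonitrile to be its value in the gas phase: within 1.0 kcal/mol of that value eight times out of ten; the ranking is kept in 176 of 191 ranked pairs; for a single reaction energy the median shift is 0.9 kcal/mol: above a difference's 0.5 kcal/mol, yet under twice that; the counts compare one setting with the other and give no verdict on the continuum model. Carried over unchanged, this pair's difference would be off by 1.3 kcal/mol, outside the 1.0 kcal/mol allowed; and the methyl member keeps the lower reaction energy from the gas phase to the conductor-like model of acetonitrile.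

How often such an estimate holds was counted on some computed cases of the class; for further cases it may hold less often.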